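Every path in this case starts from the same two molecules, the diene `C/[CH:1]=[CH:8]/[CH:9]=[CH:7]/CO` and the aldehyde `c1coc([CH:6]=[O:5])n1`. The diene carries a methyl group on C1 and a hydroxymethyl group on C7, with C8 and C9 between them, and the aldehyde holds its carbonyl group, C6 and O5, on an oxazole ring. The carbonyl group adds across the two ends of the diene, and a ring of six atoms closes that contains C1, C8, C9, C7, O5 and C6. In each product C8-C9 rises to a double bond, C1-C8 drops to a single bond, C9-C7 drops to a single bond and C6-O5 drops to a single bond.

What differs is the way the ends meet, and the name that the transition state goes by. In path 2 and path 1, C1-C6 forms and C7-O5 forms, joining the methyl-bearing carbon to the carbon that holds the oxazole ring. In path 4 and path 3, C7-C6 forms and C1-O5 forms, and the methyl-bearing carbon ends up bonded to oxygen. Each connection comes in two versions: path 2 is exo and path 1 endo, leading to `C[C@@H]1C=C[C@H](CO)O[C@H]1c1ncco1` and `C[C@H]1C=C[C@@H](CO)O[C@H]1c1ncco1`; path 4 is exo and path 3 endo, leading to `C[C@@H]1C=C[C@H](CO)[C@@H](c2ncco2)O1` and `C[C@H]1C=C[C@@H](CO)[C@@H](c2ncco2)O1`.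

How far have the new bonds come at each transition state? How high is each barrier? And does the choice of connection, or the choice between endo and exo, leave a mark on the charges at the diene ends?

By bond order is meant the Wiberg bond order in the IAO basis, by charge the IAO charge, at B3LYP-D3(BJ)/def2-SVP. Taking the C1-C6 connection, the exo structure has C1-C6 at 2.13 Å and C7-O5 at 1.96 Å at the transition state of path 2, and the endo structure has C1-C6 at 2.07 Å and C7-O5 at 2.00 Å at the transition state of path 1. Turning to the C7-C6 connection, the exo structure has C7-C6 at 2.11 Å and C1-O5 at 1.97 Å at the transition state of path 4, and the endo structure has C7-C6 at 2.08 Å and C1-O5 at 1.96 Å at the transition state of path 3. Across these four geometries, the transition state is central in all four paths.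

The next question is the height of each barrier. Here the level is ωB97M-V/def2-TZVP//B3LYP-D3(BJ)/def2-SVP in the gas phase, energies are told in electronic energy and a barrier is measured from the separated molecules, save where something else is named. In rising order of the barrier in electronic energy above the separated molecules at ωB97M-V/def2-TZVP//B3LYP-D3(BJ)/def2-SVP in the gas phase: path 3, 14.6 kcal/mol; path 1, 16.9 kcal/mol, and path 4, 17.8 kcal/mol, and path 2, 17.9 kcal/mol, about the same. The four paths span a range of 3.3 kcal/mol between the lowest and the highest value of the barrier in electronic energy above the separated molecules at ωB97M-V/def2-TZVP//B3LYP-D3(BJ)/def2-SVP in the gas phase in the series. Between the two endo paths, path 3 is favoured over path 1, of the paths computed. The barrier in electronic energy above the separated molecules at ωB97M-V/def2-TZVP//B3LYP-D3(BJ)/def2-SVP in the gas phase of path 1 lies 2.3 kcal/mol above that of path 3.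

What do the charges show at these four structures? The atoms to compare are the diene end that bonds to C6 and the diene end that bonds to O5. The exo structure of the C1-C6 connection carries -0.12 e on C1 at the transition state of path 2 and 0.02 e on C7. Its endo counterpart carries -0.11 e on C1 at the transition state of path 1 and 0.01 e on C7. The exo structure of the C7-C6 connection carries -0.15 e on C7 at the transition state of path 4 and 0.05 e on C1. Its endo counterpart carries -0.14 e on C7 at the transition state of path 3 and 0.05 e on C1. On the carbonyl atoms, the endo structure of the C1-C6 connection carries 0.13 e on C6 at the transition state of path 1 and -0.46 e on O5. The endo structure of the C7-C6 connection carries 0.12 e on C6 at the transition state of path 3 and -0.44 e on O5.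

Now the reaction energies. In rising order of the reaction energy in electronic energy between the separate, relaxed molecules of the two sides at ωB97M-V/def2-TZVP//B3LYP-D3(BJ)/def2-SVP in the gas phase: path 3, -31.3 kcal/mol; path 2, -30.2 kcal/mol, and path 4, -29.6 kcal/mol, about the same; path 1, -28.5 kcal/mol.

The endo barriers can be read a second time from the energies of the optimisation itself. The C1-C6 endo path comes to a barrier of 11.7 kcal/mol in electronic energy above the separated molecules at B3LYP-D3(BJ)/def2-SVP in the gas phase on path 1. The C7-C6 endo path comes to a barrier of 8.1 kcal/mol in electronic energy above the separated molecules at B3LYP-D3(BJ)/def2-SVP in the gas phase on path 3.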